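The reactant `CCOC(=O)[C:4](=[CH2:3])[CH2:1][O:6][C:2]#[N:9]` carries an ethyl ester group on C4, the central carbon of the allyl unit C1, C4, C3. C4 is joined to the methylene C3 by a double bond and to the methylene C1 by a single bond. The product is `CCOC(=O)[C:4]([CH2:3][N:9]=[C:2]=[O:6])=[CH2:1]`. As drawn, from left to right, this step is a [3,3]-sigmatropic rearrangement of an allylic cyanate or thiocyanate to an isocyanate or isothiocyanate. On the reactant side the allylic methylene C1 bears the cyanate group: C1 is bonded to O6, O6 to C2, and C2 to N9 by a triple bond, so the chain ends at N9. C3 carries two hydrogens and has no other partner beyond C4. On the product side the allylic methylene is C3, which bears the isocyanate group: C3 is bonded to N9, and N9, C2 and O6 form a chain of two double bonds that ends at O6. C1 is the methylene end of the alkene in the product. N9-C3 is the new bond, and O6-C1 is lost. C4-C3 drops to a single bond, C1-C4 rises to a double bond, and C2-O6 rises to a double bond. N9-C2 is drawn triple in the reactant and double in the product. Reaction energies are differences between the reactant and the product, each at its lowest located minimum; all energies are electronic energies in the gas phase; one set of geometries, optimised at B3LYP-D3(BJ)/def2-SVP, serves both levels. This step's reaction energy is -32.1 kcal/mol at B3LYP-D3(BJ)/def2-SVP and -28.1 kcal/mol at ωB97M-V/def2-TZVP: the reaction energy shifts by +4.0 kcal/mol. For this class (378 counted steps), the shift has a median of +5.6 kcal/mol, eight of ten from +2.3 kcal/mol to +8.8 kcal/mol; this step is among those counted and lies inside that span. On a further step of the class, add 5.6 kcal/mol to its reaction energy at B3LYP-D3(BJ)/def2-SVP to estimate the one at ωB97M-V/def2-TZVP, allowing 3.3 kcal/mol, as far as that span reaches from the median; the margin tells how well the one level can stand in for the other in this class, not how accurate either is. For this step the rule yields -32.1 kcal/mol plus 5.6 kcal/mol, that is -26.5 kcal/mol; at ωB97M-V/def2-TZVP the calculation gives -28.1 kcal/mol, 1.6 kcal/mol away, inside the margin.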